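Which bonds change in the step `C1CC1[N+:2](=[CH2:6])[O-:3].C[N:8]=[CH2:4]>>C[N:8]1[CH2:6][N:2](C2CC2)[O:3][CH2:4]1`, and what margin does a further step of its class call for?

The step drawn here, read from left to right, is a 1,3-dipolar cycloaddition of a nitrone to an imine.

C6-N8 and O3-C4 have to be made, and these two bonds are new on the product side. C6-N2 drops to a single bond and N8-C4 drops to a single bond; both pairs of atoms stay bonded, and no drawn bond breaks. The nitrone `[CH2:6]=[N+:2]([O-:3])C1CC1` has its positive formal charge on N2 and its negative formal charge on O3. N2 carries a cyclopropyl group, and C6 is a methylene end with two hydrogens. The imine `[CH2:4]=[N:8]C` carries a methyl group on N8, and C4 is its methylene end with two hydrogens. The product `CN1CON(C2CC2)C1` has no formal charges: it is a saturated five-membered ring of two nitrogens, one oxygen and two carbons.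

Only the level of the energy changes: the geometries are those of B3LYP-D3(BJ)/def2-SVP; each reaction energy is taken between the separate, relaxed molecules of the two sides; the comparison is of electronic energies in the gas phase. At B3LYP-D3(BJ)/def2-SVP this step's reaction energy is -23.1 kcal/mol; at ωB97M-V/def2-TZVP it is -26.6 kcal/mol; the shift is -3.5 kcal/mol. Among the 73 steps counted for this class, shifts run from -5.4 kcal/mol to -1.5 kcal/mol in eight cases of ten, with a median of -2.9 kcal/mol; this step, one of those counted, lies inside that span. As to a further step of the class, take 2.9 kcal/mol off its reaction energy at B3LYP-D3(BJ)/def2-SVP to estimate the one at ωB97M-V/def2-TZVP, allowing 2.5 kcal/mol, that span's farthest reach from its median; the margin tells how well the one level can stand in for the other in this class, not how accurate either is. On this step: -23.1 kcal/mol less 2.9 kcal/mol gives -26.0 kcal/mol, against -26.6 kcal/mol at ωB97M-V/def2-TZVP; 0.6 kcal/mol apart, inside the margin.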